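As drawn in `CCC(=O)[N-:5][N+:1](C)=[CH2:7].CO[CH:9]=[CH2:3]>>CCC(=O)[N:5]1[N:1](C)[CH2:7][CH2:3][C@@H:9]1OC`, a propanoyl group sits on N5 and a methyl group on N1, the two nitrogens are directly bonded, and a methoxy group sits on C9 of the alkene.

As drawn, from left to right, this step is a 1,3-dipolar cycloaddition of an azomethine imine to an alkene.

The azomethine imine carries a formal negative charge on N5 and a formal positive charge on N1, and N1 is doubly bonded to C7, a methylene carbon. N5 bears no hydrogen: its two neighbours are N1 and the carbonyl carbon of the propanoyl group. The alkene is methyl vinyl ether, in which C3 is the methylene end and C9, doubly bonded to C3, bears one hydrogen beside the methoxy oxygen. Two bonds form: C7-C3 joins the two methylene carbons, and N5-C9 joins the negatively charged nitrogen to the methoxy-bearing carbon. C7-N1 drops to a single bond, and C3-C9 drops to a single bond. The product is a neutral five-membered ring containing both nitrogens, and C9 in it is a stereocentre, drawn with one configuration.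

The barriers told here are electronic energies, all at B3LYP-D3(BJ)/def2-SVP; no structure was relaxed in a solvent model: each such model acts on the gas-phase geometries as they are; each barrier stands above the separated molecules. The path computed for this step runs through the exo saddle point, though the endo one is lower in energy. The barrier of this step is 5.3 kcal/mol in the gas phase, 6.5 kcal/mol in a conductor-like polarizable continuum model of acetonitrile: the change of medium shifts the barrier by +1.2 kcal/mol. Among the steps counted for the class, 221 in all, eight of ten shifts lie from +1.4 kcal/mol to +5.1 kcal/mol, around a median of +3.0 kcal/mol; this step, itself counted, lies below that span. With a further step of the class in view, its barrier in the gas phase plus 3.0 kcal/mol stands for the one in the conductor-like model of acetonitrile, plus or minus 2.1 kcal/mol (so far does the span reach from its median); that margin is on the change of medium alone; more than half of the median shift is margin here (2.1 kcal/mol of 3.0 kcal/mol): the direction carries to a further step, the size much less so. Worked through for this step, 5.3 kcal/mol plus 3.0 kcal/mol equals 8.3 kcal/mol; the barrier computed in the conductor-like model of acetonitrile is 6.5 kcal/mol, so that 1.8 kcal/mol lies between the two, inside the margin; had nothing been added, only 1.2 kcal/mol would lie between the two: this step is served better without the rule; a step past the span's end nearer the median may still be inside the margin, which goes by the longer side.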